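At the reactant end of the path two separate molecules lie side by side, `C/[N+:9]([CH2-:6])=[CH:4]/C#N` and `CO/[CH:2]=[CH:3]/C`, and the only bonds present are those of the drawn structures. The first molecule carries a three-atom chain made of C6, N9 and C4. C6 is a methylene carbon with a formal negative charge, N9 is a positively charged nitrogen that bears a methyl group, and C4 is a carbon drawn with a double bond to N9 and holding a cyano group. The second molecule is an alkene. Its carbon C2 bears a methoxy group and its carbon C3 bears a methyl group.

The product `CO[C@H:2]1[C@H:4](C#N)[N:9](C)[CH2:6][C@@H:3]1C` contains a five-membered ring with one nitrogen atom. To reach it, C4-C2 forms and C6-C3 forms, and C2-C3 drops to a single bond. The formal charges of the chain are gone in the product, where the nitrogen is a neutral amine with three single bonds. The shape of the transition state in the calculation is exo. Endo and exo go by the alkene's methyl group here, and not by its ether group.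

The drawn structures leave several things open. How many stages does the path have? Where on it does the transition state lie, and how high is it? How long are the two new bonds at the points along the way?

Two conventions come in at this place. For the bonds, by bond order is meant the Wiberg bond order in the IAO basis, by charge the IAO charge. For the energies, the level is B3LYP-D3(BJ)/def2-SVP in the gas phase and the energies are given in electronic energy, unless something else is named; a barrier is counted from the complex of the two partners.

On the number of stages, the path runs in one stage. The thing to look at on the climb is the pair of gaps between the ends of the chain and the alkene carbons. In the computed path, 25% into the stretch of the path in which the bonds change, the electronic energy at B3LYP-D3(BJ)/def2-SVP in the gas phase stands at 6.9 kcal/mol above the complex of the two partners; C4-C2 is 2.67 Å long (bond order 0.15), C6-C3 is 2.33 Å long (0.25).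

The next thing to look for is the top of the profile. According to the calculation, the transition state lies at 33% of the stretch of the path in which the bonds change, and judged by how far the bond changes have come, the transition state is early. The height of this saddle point is a barrier in electronic energy above the complex of the two partners at B3LYP-D3(BJ)/def2-SVP in the gas phase that comes to 7.6 kcal/mol. A single-point energy on the same geometries yields a barrier in electronic energy above the complex of the two partners at ωB97M-V/def2-TZVP//B3LYP-D3(BJ)/def2-SVP in the gas phase that comes to 9.6 kcal/mol.

How far along does each new bond reach the midpoint of its own change? For the bond at the cyano-bearing carbon, C4-C2 reaches half of its change at 57% of the stretch of the path in which the bonds change. For the bond at the methylene carbon, C6-C3 reaches half of its change at 41% of that stretch.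

What remains is the product end, where the ring atoms stand close to their final places and the two contacts can be read as bonds of the ring. There, 99% into the stretch of the path in which the bonds change, the electronic energy at B3LYP-D3(BJ)/def2-SVP in the gas phase stands at 34.3 kcal/mol below the complex of the two partners; C4-C2 is 1.75 Å long (bond order 0.84), C6-C3 is 1.58 Å long (0.96).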